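`Fc1cccc([C@@H:9]2[CH:2]=[CH:7][O:8]2)c1`

The one substituent of note is a meta-fluorophenyl group, and it sits on C9, the saturated carbon of an oxygen-containing ring. C9 also carries one hydrogen and is a stereocentre as drawn. Its neighbours in the ring are C2 and O8. C2 and C7 each carry one hydrogen and nothing else, and the ring's carbon-carbon double bond joins them. O8 bears no substituent and links C7 back to C9. The fluorine stands on an aryl carbon two bonds away from the aryl carbon attached to C9, and none of the aryl atoms appears among the bonds that change. The reaction as drawn is `Fc1cccc([C@@H:9]2[CH:2]=[CH:7][O:8]2)c1>>Fc1cccc(/[CH:9]=[CH:2]/[CH:7]=[O:8])c1`. As drawn, from left to right, this step is a four-electron ring opening of a 2H-oxete.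

The starting material `Fc1cccc([C@@H:9]2[CH:2]=[CH:7][O:8]2)c1` has a four-membered ring made up of C9, C2, C7 and O8. One bond is broken outright: O8-C9 breaks, and this opens the ring. The other three changes are on pairs of atoms that are already bonded. O8-C7 rises to a double bond, C2-C9 rises to a double bond, and C7-C2 drops to a single bond. No bond forms between atoms that were previously apart. What comes out is the open-chain unsaturated aldehyde `[O:8]=[CH:7]/[CH:2]=[CH:9]/c1cccc(F)c1`. C7 is now the aldehyde carbon, with O8 as its carbonyl oxygen, and C9 is no longer a stereocentre. The new alkene is trans as drawn, with the aryl group on C9 and the aldehyde group on C2 on opposite sides.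

Geometries from B3LYP-D3(BJ)/def2-SVP; on them electronic energies in the gas phase, barriers from the reactant at its lowest located minimum. This step's barrier reads 23.9 kcal/mol at M06-2X/def2-TZVP and 21.4 kcal/mol at ωB97M-V/def2-TZVP, a move by -2.5 kcal/mol. Over 206 steps of the class, computed alike, that change has a median of -2.7 kcal/mol; its middle eight tenths run from -3.1 kcal/mol to -2.3 kcal/mol: this step lies inside that span. A next step of this class computed alike: its barrier at M06-2X/def2-TZVP plus the class's median, give or take 0.4 kcal/mol, is what to expect at ωB97M-V/def2-TZVP: it held in eight of ten or more of these steps. This step's own sum, 21.2 kcal/mol, misses its barrier at ωB97M-V/def2-TZVP by 0.2 kcal/mol: within the allowance.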